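Notes to self, one saddle point at several levels. What sits where in `O=[N+]([O-])/[CH:1]=[CH:7]/[CH:9]=[CH2:8].C[C:5](C)=[CH:3]C(=O)C(F)(F)F>>C[C:5]1(C)[C@@H:1]([N+](=O)[O-])[CH:7]=[CH:9][CH2:8][C@H:3]1C(=O)C(F)(F)F`: in the left molecule the nitro group stands on C1, at one end of the chain C1, C7, C9, C8. C7 and C9 carry one hydrogen each, and C8 is a methylene end. In the right molecule C5 bears two methyl groups, while C3 bears one hydrogen and the trifluoroacetyl group. The carbon with the nitro group is to meet the carbon with the two methyl groups, and the methylene end is to meet the carbon with the trifluoroacetyl group.

As drawn, from left to right, this step is a Diels-Alder reaction.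

Two bonds form, C8-C3 and C1-C5. C3-C5 drops to a single bond, C7-C1 drops to a single bond, C8-C9 drops to a single bond, and C9-C7 rises to a double bond. In the product, C5 with its two methyl groups stands between C1 and C3.

The saddle point and the minima on both sides were optimised at B3LYP-D3(BJ)/def2-SVP, and every further level here is a single point on those structures. At the saddle point the reacting atoms form a ring of six atoms; the shape is endo, with trifluoroacetyl as the reference group, and s-cis.

How high is the barrier, what is the reaction energy, and how far do these numbers differ from level to level?

The level is B3LYP-D3(BJ)/def2-SVP in the gas phase, the energies are given in electronic energy and a barrier is counted from the separated molecules, unless something else is named. For the climb to the saddle point, the calculation gives an 11.4 kcal/mol barrier above the separated molecules, in electronic energy at B3LYP-D3(BJ)/def2-SVP in the gas phase. Across the whole step it has a reaction energy that comes to -37.8 kcal/mol between the separate, relaxed molecules of the two sides, in electronic energy at B3LYP-D3(BJ)/def2-SVP in the gas phase.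

What does B3LYP/6-31G(d) give on these structures? The climb comes out as a 26.0 kcal/mol barrier above the separated molecules, in electronic energy at B3LYP/6-31G(d)//B3LYP-D3(BJ)/def2-SVP in the gas phase. With B3LYP-D3(BJ)/def2-SVP as the reference, B3LYP/6-31G(d)//B3LYP-D3(BJ)/def2-SVP gives a barrier, counted from the separated molecules, that is 14.6 kcal/mol higher, in electronic energy in the gas phase. For the whole step, this single point has a reaction energy that comes to -23.4 kcal/mol between the separate, relaxed molecules of the two sides, in electronic energy at B3LYP/6-31G(d)//B3LYP-D3(BJ)/def2-SVP in the gas phase.

Now PBE0-D3(BJ)/def2-TZVP, again on these structures. Here the climb is a 15.4 kcal/mol barrier above the separated molecules, in electronic energy at PBE0-D3(BJ)/def2-TZVP//B3LYP-D3(BJ)/def2-SVP in the gas phase. With B3LYP-D3(BJ)/def2-SVP as the reference, PBE0-D3(BJ)/def2-TZVP//B3LYP-D3(BJ)/def2-SVP gives a barrier, counted from the separated molecules, that is 4.0 kcal/mol higher, in electronic energy in the gas phase. The whole step stands at a reaction energy that comes to -38.8 kcal/mol between the separate, relaxed molecules of the two sides, in electronic energy at PBE0-D3(BJ)/def2-TZVP//B3LYP-D3(BJ)/def2-SVP in the gas phase.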